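`[Rh+2:6]<-1<-2<-3<-4(<-[n:2]5c(SCC#C)nc(NNC(N)=S)c(C#N)c5-c5[cH:1]ccs5)(<-[cH-]5[cH]4[cH]3[cH]1[cH]25)[O:5]C(=[O:3])C>>[Rh+2:6]1<-2<-3<-4<-5(<-[cH-]6[cH]5[cH]4[cH]3[cH]26)(<-[O:5]=C(C)[OH:3])<-[n:2]2c(-c3scc[c:1]13)c(c(nc2SCC#C)NNC(=S)N)C#N` The walk begins at the thiosemicarbazide chain, whose thiocarbonyl carbon bears a terminal amino group, and follows its hydrazine link to a pyrimidine ring. That ring also carries a nitrile, a propargyl thioether on the carbon between its ring nitrogens, and a thiophene joined through the carbon beside sulfur. The neighbouring thiophene carbon is C1, which bears H1, and the ring nitrogen N2 leads to the metal. In the starting complex Rh6 holds cyclopentadienyl and acetate. The acetate reaches the metal through O5 and leaves O3 free. At the start C1 touches Rh6, although the drawing gives no bond. The step is a metalation of an aromatic carbon by rhodium, with the proton passed to a bound carboxylate. By the drawing, Rh6-C1 and H1-O3 form, and C1-H1 breaks. Both geometries and energies were obtained with a neural network potential, OrbMol v2. The complex carries one positive charge overall, with no counterion. Opening the carboxylate chelate comes before this step and is not in the barrier.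

Given the structures, the kind of step and a remark on the starting form, and no number, the forecaster judged the cationic rhodium centre, with its small unsubstituted ring, fairly electrophilic, and took N2 for a weak donor, which kept the metal hungry for C1. With O3 ready to take H1 and the start already preorganised, the forecaster placed the barrier mainly in stretching C1-H1 while rhodium engaged C1. It counted a little extra cost for the less acidic thiophene position, a little help from the electron-poor pyrimidine, and some resistance from the nitrile beside the thienyl link as the metallacycle formed. It pictured a saddle point with the metal-carbon bond nearly formed, the carbon-hydrogen bond clearly stretched and the hydrogen partly transferred. For the product it set a strong rhodium-aryl bond and neutral acetic acid, held through its carbonyl oxygen, against the lost rhodium-acetate ion pairing, and judged the step about thermoneutral, perhaps slightly downhill.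

The calculation then located the saddle point. Rh6-C1 comes to 2.21 Å at the transition state, against 2.51 Å in the reactant form and 2.02 Å in the product form. The guess for Rh6-C1 at the saddle, 2.17 Å, proved 0.04 Å too short. C1-H1 is 1.08 Å in the reactant form and 1.28 Å at the transition state. For C1-H1 at the transition state the guess came to 1.34 Å, 0.06 Å too long. H1-O3 is 1.38 Å at the saddle and 0.98 Å in the product form, and the angle C1-H1-O3 measures 168° in the transition structure. Rh6-N2 reads 2.11 Å at the saddle, against 2.09 Å in the reactant form and 2.11 Å in the product form, and Rh6-O5 runs from 2.03 Å through 2.06 Å at the saddle to 2.14 Å. The angle N2-Rh6-C1 runs from 77° in the transition structure to 78° in the product form, and at the transition state the angle O5-Rh6-C1 comes to 100°.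

OrbMol v2 aims to copy ωB97M-V/def2-TZVPD; a small network trained at that level on like steps corrected its electronic energies. Zero-point energy is left out of the electronic energies, while a hydrogen moves in this step. The scale is gas-phase electronic energy, from the first minimum. The computation finds a barrier that comes to 6.0 kcal/mol and 21.4 kcal/mol for the reverse step. The barrier belongs to a single initial conformer. The guess of 11.0 kcal/mol for the barrier was 5.0 kcal/mol too high. Counted from the start, the final form is 15.4 kcal/mol lower. The guess for end minus start, -2.0 kcal/mol, lay 13.4 kcal/mol too high.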